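`C[Si](C)(C)[C@H:5]([CH2:4][CH:7]=[CH2:8])[C:9](F)=[CH2:3]`

Notes to self on this step. The trimethylsilyl group sits on C5 and fluorine sits on C9. C5 is also bonded to C4 and C9, and C9 carries the methylene end C3. The reaction as drawn: `C[Si](C)(C)[C@H:5]([CH2:4][CH:7]=[CH2:8])[C:9](F)=[CH2:3]>>C[Si](C)(C)/[CH:5]=[C:9](\F)[CH2:3][CH2:8][CH:7]=[CH2:4]`. C8-C3 forms and C4-C5 breaks. C5-C9 rises to a double bond, and so does C7-C4. C9-C3 drops to a single bond, and so does C8-C7. As drawn, from left to right, this step is a Cope rearrangement. At the saddle point the six atoms of the ring lie roughly as in the boat form of cyclohexane.

The forecaster reasoned that silicon on C5 would stabilize the partial radical or cationic character developing there. It expected this to lower the barrier somewhat relative to the unsubstituted parent. The forecaster judged that fluorine on C9 would have little electronic influence on the barrier, since C9 should lie at the node of its allyl unit. The forecaster argued that the boat should cost extra over a chair through eclipsing and repulsion between C9 and C7. It concluded that the barrier should stand above that of a chair path.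

For the two ends of the path, the forecaster expected the product to gain from a more substituted double bond. It also expected gains from silicon moving onto a planar alkene carbon. It thought that fluorine on a more substituted alkene carbon should help as well, a mistaken premise, since C9 is equally substituted in reactant and product. The forecaster concluded that the step should run downhill.

Now the energies. Energies are given in electronic energy at ωB97M-V/def2-TZVP//B3LYP-D3(BJ)/def2-SVP in the gas phase and a barrier is counted from the reactant at its lowest located minimum, unless something else is named. The climb to the boat saddle point comes to a barrier of 41.7 kcal/mol at ωB97M-V/def2-TZVP//B3LYP-D3(BJ)/def2-SVP in the gas phase, in electronic energy, above the reactant at its lowest located minimum. The blind forecast of 38.0 kcal/mol for the barrier in electronic energy above the reactant at its lowest located minimum at ωB97M-V/def2-TZVP//B3LYP-D3(BJ)/def2-SVP in the gas phase lies 3.7 kcal/mol under the calculated value.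

Same saddle point, other levels. On the geometries optimised at B3LYP-D3(BJ)/def2-SVP, the saddle point's and those of the minima on both sides, the barrier in electronic energy above the reactant at its lowest located minimum in the gas phase comes to 35.5 kcal/mol at B3LYP-D3(BJ)/def2-SVP, 38.5 kcal/mol at PBE0-D3(BJ)/def2-SVP, 42.4 kcal/mol at ωB97X-D/def2-TZVP and 41.7 kcal/mol at ωB97M-V/def2-TZVP. Next, the shifts against the level the geometries came from. First, with B3LYP-D3(BJ)/def2-SVP as the reference, PBE0-D3(BJ)/def2-SVP//B3LYP-D3(BJ)/def2-SVP gives a barrier, counted from the reactant at its lowest located minimum, that is 3.0 kcal/mol higher, in electronic energy in the gas phase. Then, with B3LYP-D3(BJ)/def2-SVP as the reference, ωB97X-D/def2-TZVP//B3LYP-D3(BJ)/def2-SVP gives a barrier, counted from the reactant at its lowest located minimum, that is 6.9 kcal/mol higher, in electronic energy in the gas phase.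

Solvent models come last, four of them. To start, the barrier, counted from the reactant at its lowest located minimum, moves by 0.2 kcal/mol on the way from the gas phase into a conductor-like polarizable continuum model of toluene, at B3LYP-D3(BJ)/def2-SVP, in electronic energy: the two values count as about the same. Next, the barrier, counted from the reactant at its lowest located minimum, moves by 0.3 kcal/mol on the way from the gas phase into the SMD (solvation model based on density) continuum model of toluene, at B3LYP-D3(BJ)/def2-SVP, in electronic energy: the two values count as about the same. Third, the barrier, counted from the reactant at its lowest located minimum, moves by 0.4 kcal/mol on the way from the gas phase into a conductor-like polarizable continuum model of acetonitrile, at B3LYP-D3(BJ)/def2-SVP, in electronic energy: the two values count as about the same. Finally, the barrier, counted from the reactant at its lowest located minimum, moves by 0.5 kcal/mol on the way from the gas phase into the SMD (solvation model based on density) continuum model of acetonitrile, at B3LYP-D3(BJ)/def2-SVP, in electronic energy: the two values count as about the same.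

Now where the step leads. The path ends with a -4.5 kcal/mol reaction energy at ωB97M-V/def2-TZVP//B3LYP-D3(BJ)/def2-SVP in the gas phase, in electronic energy, between the minima at the two ends of the path. The calculation also gives a -4.4 kcal/mol reaction energy at B3LYP-D3(BJ)/def2-SVP in the gas phase, in electronic energy, between the minima at the two ends of the path. The step has a -3.4 kcal/mol reaction energy at ωB97M-V/def2-TZVP//B3LYP-D3(BJ)/def2-SVP in the gas phase, in electronic energy, between the reactant and the product, each at its lowest located minimum. The blind forecast of -7.0 kcal/mol for the reaction energy in electronic energy between the reactant and the product, each at its lowest located minimum at ωB97M-V/def2-TZVP//B3LYP-D3(BJ)/def2-SVP in the gas phase lies 3.6 kcal/mol under the calculated value.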